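Let us start with what is drawn on the board. On one side we have carbon monoxide, `[C-:6]#[O+:7]`, with a formal negative charge on C6 and a formal positive charge on O7. On the other side we have a urea, `CN[C:5](=O)[N:8](C)C`. Its carbonyl carbon C5 carries the carbonyl oxygen, a methylamino group, and N8, which bears two methyl groups. The product is `CN[C:5](=O)[C:6](=[O:7])[N:8](C)C`, where C6 stands between C5 and N8.

So we can read the bookkeeping straight off the drawings. C5-C6 forms and N8-C6 forms, while N8-C5 breaks. C6-O7, drawn triple in carbon monoxide, is drawn as a carbonyl double bond in the product. At the saddle point C5, C6 and N8 make a three-membered ring of reacting atoms, and C6-O7 lies outside that ring.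

Now we want a height for this saddle point, and we need a convention for that. We fix it once: unless something else is named, an energy here is an electronic energy at B3LYP-D3(BJ)/def2-SVP in the gas phase, and a barrier is counted from the separated molecules. The saddle point and the minima on both sides were optimised at B3LYP-D3(BJ)/def2-SVP, and each of the other levels is a single point on those structures.

What is open, then? How high is the barrier at the level of the geometries? What does the same saddle point cost when the dispersion term is left out, and what at the two levels with the triple-zeta basis set?

We take the levels in turn, and the calculation finds that the barrier in electronic energy above the separated molecules in the gas phase, always with the saddle point and the minima on both sides as optimised at B3LYP-D3(BJ)/def2-SVP, comes to 57.8 kcal/mol at B3LYP-D3(BJ)/def2-SVP, 61.5 kcal/mol at B3LYP/def2-SVP, 65.6 kcal/mol at M06-2X/def2-TZVP and 65.7 kcal/mol at ωB97M-V/def2-TZVP.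

Next we isolate the dispersion term, where at B3LYP-D3(BJ)/def2-SVP, in electronic energy, the D3(BJ) dispersion term lowers the barrier, counted from the separated molecules, by 3.7 kcal/mol.

Then we come to the shifts against the level of the geometries, in the same order of levels. For the first of the two remaining levels, set against B3LYP-D3(BJ)/def2-SVP, M06-2X/def2-TZVP//B3LYP-D3(BJ)/def2-SVP raises the barrier, counted from the separated molecules, by 7.7 kcal/mol, both in electronic energy in the gas phase.

For the second, set against B3LYP-D3(BJ)/def2-SVP, ωB97M-V/def2-TZVP//B3LYP-D3(BJ)/def2-SVP raises the barrier, counted from the separated molecules, by 7.9 kcal/mol, both in electronic energy in the gas phase.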